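In `CC(C)(C)O[C:7]1=[C:2](C)[C:5](=[O:1])[C:3](=[O:8])[O:9]1>>CC(C)(C)O[C:7]([C:2](C)=[C:5]=[O:1])=[O:9].[C-:3]#[O+:8]`, a tert-butoxy group sits on C7 and a methyl group on C2, the two ends of the carbon-carbon double bond of the ring, while the neighbouring ring atoms C5 and C3 each carry a carbonyl oxygen, O1 and O8.

As drawn, from left to right, this step is a loss of carbon monoxide from a furan-2,3-dione to an alpha-oxoketene.

The ring of the reactant has five atoms: C7, C2, C5, C3 and O9. O9 is the one ring oxygen and links C7 to C3, which makes C3 the carbonyl carbon of a cyclic ester. C5 stands between C2 and C3 as a ketone carbon. C7 bears two oxygens, the ring oxygen O9 and the oxygen of the tert-butoxy group. None of the four ring carbons bears a hydrogen. One molecule gives two in this step, and no bond forms between atoms that were unbonded in the reactant. Two ring bonds break, O9-C3 and C3-C5, and both of them lie at C3. C3 is lost with O8 as carbon monoxide, `[C-:3]#[O+:8]`, where C3-O8 rises to a triple bond, with a formal negative charge on C3 and a formal positive charge on O8. The other four ring atoms stay joined as the open chain of `C[C:2](=[C:5]=[O:1])[C:7](=[O:9])OC(C)(C)C`. In it, C5-C2 rises to a double bond, which gives the ketene carbon C5 two double bonds, one to C2 and one to O1. C2-C7 drops to a single bond, and O9-C7 rises to a double bond, which makes C7 the carbonyl carbon of a tert-butyl ester. C5-O1 is drawn as a double bond on both sides of the arrow. The methyl group stands on C2 and the tert-butoxy group on C7 on both sides of the arrow as well.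

B3LYP-D3(BJ)/def2-SVP for energies, geometries and harmonic frequencies alike, an ideal gas at 298.15 K and 1 atm; in this class one molecule passes through the saddle point, and barriers count from the reactant at its lowest located minimum. Added here are the changes in zero-point energy and thermal enthalpy and the entropy term, which is minus the temperature times the change in entropy. This reaction's barrier: 21.4 kcal/mol in electronic energy, 19.4 kcal/mol in free energy; the correction is -2.0 kcal/mol. The entropy term alone comes to -0.1 kcal/mol: a single molecule keeps its translation and nearly all its rotation on the way to the saddle point. 313 reactions counted for the class: a median correction of -4.0 kcal/mol, four in five between -4.5 kcal/mol and -3.2 kcal/mol; here it lies over that range. Taking 4.0 kcal/mol off the electronic barrier of each of these reactions gave the one in free energy to within 0.8 kcal/mol in at least four cases in five: the margin to keep. What the median correction gives here, 17.4 kcal/mol, misses the computed 19.4 kcal/mol by 2.0 kcal/mol: outside the margin.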